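Let us start with what is drawn. The diene `[CH2:4]=[CH:6]/[CH:5]=[CH:9]/OC` carries a methoxy group on C9, and its other end, C4, is a plain methylene end. The alkene `N#C/[CH:7]=[CH:2]/Cl` has a cyano group on C7 and a chlorine on C2. In the product `CO[C@@H:9]1[CH:5]=[CH:6][CH2:4][C@@H:7](C#N)[C@@H:2]1Cl` the methoxy-bearing carbon stands next to the chlorine-bearing carbon. C4-C7 forms and C9-C2 forms. C6-C5 rises to a double bond, while C4-C6 drops to a single bond, C5-C9 drops to a single bond and C7-C2 drops to a single bond. The reacting atoms form a ring of six atoms at the transition state, and its shape is exo.

What would we say without a computer? The forecaster reasoned that the methoxy group makes the diene a donor with its largest coefficient at the far end. It thought that the cyano group concentrates the accepting coefficient on the chlorine-bearing carbon. The pairing asked about was thought to be the mismatched one, so the forecaster expected a barrier above that of the other regiochemistry. It also expected a further cost for twisting the diene into its cisoid form. For the reaction energy the forecaster reasoned that two pi bonds are traded for two sigma bonds, which should be strongly downhill. It expected the substituents to take something away from that release.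

Now we need an energy and a convention: barriers are counted from the separated molecules; unless something else is named they are given in electronic energy, in the gas phase, at ωB97M-V/def2-TZVP//B3LYP-D3(BJ)/def2-SVP. For the climb to the saddle point we write a 20.7 kcal/mol barrier in electronic energy above the separated molecules at ωB97M-V/def2-TZVP//B3LYP-D3(BJ)/def2-SVP in the gas phase. On the barrier, the blind forecast of 22.0 kcal/mol for the barrier in electronic energy above the separated molecules at ωB97M-V/def2-TZVP//B3LYP-D3(BJ)/def2-SVP in the gas phase was 1.3 kcal/mol too high, which counts as a hit. Across the whole step the calculation gives a reaction energy of -43.0 kcal/mol in electronic energy between the separate, relaxed molecules of the two sides at ωB97M-V/def2-TZVP//B3LYP-D3(BJ)/def2-SVP in the gas phase. The blind forecast of -34.0 kcal/mol for the reaction energy in electronic energy between the separate, relaxed molecules of the two sides at ωB97M-V/def2-TZVP//B3LYP-D3(BJ)/def2-SVP in the gas phase was 9.0 kcal/mol too high.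

Next we change the kind of energy and keep the saddle point. With vibrations at rest we have a 22.5 kcal/mol barrier in electronic energy with zero-point energy above the separated molecules at ωB97M-V/def2-TZVP//B3LYP-D3(BJ)/def2-SVP in the gas phase. The thermal step leads to a 21.6 kcal/mol barrier in enthalpy above the separated molecules at ωB97M-V/def2-TZVP//B3LYP-D3(BJ)/def2-SVP in the gas phase. The free energy of activation is the difference in free energy between the transition state and the chosen starting point, and it is the quantity that enters the rate constant. Here it comes out as a 35.9 kcal/mol barrier in free energy (harmonic, 1 atm) above the separated molecules at ωB97M-V/def2-TZVP//B3LYP-D3(BJ)/def2-SVP in the gas phase. Treating the soft vibrations differently, we get a 36.4 kcal/mol barrier in free energy (low modes after Grimme, 1 atm) above the separated molecules at ωB97M-V/def2-TZVP//B3LYP-D3(BJ)/def2-SVP in the gas phase. With the other standard state the board shows a 34.0 kcal/mol barrier in free energy (harmonic, 1 M) above the separated molecules at ωB97M-V/def2-TZVP//B3LYP-D3(BJ)/def2-SVP in the gas phase.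

Finally, from where do we count? Starting at the complex, we find a 22.8 kcal/mol barrier in electronic energy above the complex of the two partners at ωB97M-V/def2-TZVP//B3LYP-D3(BJ)/def2-SVP in the gas phase. For the same starting point the free energy reads as a 27.2 kcal/mol barrier in free energy (harmonic, 1 atm) above the complex of the two partners at ωB97M-V/def2-TZVP//B3LYP-D3(BJ)/def2-SVP in the gas phase.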